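`C[C:4](C)=[N+:1]([O-])[O-].CC(C)(CC#N)[CH:8]=[O:2]`

Start with the two carbons that have to meet. C4 carries two methyl groups and stands in a double bond to N1; N1 has a formal positive charge and carries two oxygens, each with a formal negative charge. C8 is an aldehyde carbon. It bears one hydrogen, a double bond to O2 and a neighbouring carbon that holds two methyl groups and a methylene carrying the cyano group. The reaction as drawn is `C[C:4](C)=[N+:1]([O-])[O-].CC(C)(CC#N)[CH:8]=[O:2]>>CC(C)(CC#N)[C@@H:8]([C:4](C)(C)[N+:1](=O)[O-])[O-:2]`.

The step drawn here, read from left to right, is an addition of a nitronate to an aldehyde, the carbon-carbon step of the Henry reaction.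

One new bond forms, C4-C8. C4-N1 drops to a single bond, C8-O2 drops to a single bond, and the bond from N1 to one of its oxygens rises to a double bond. In the product, O2 carries the negative charge and N1 sits in a nitro group on C4.

A chemist planning this step has a few plain questions. How high is the barrier of this one saddle point? What figure does it take in each kind of energy? How far does that figure move from one level of theory to another? And where does the step end?

For the energies of this step, the level here is ωB97M-V/def2-TZVP//B3LYP-D3(BJ)/ma-def2-SVP (with p functions on hydrogen) in a conductor-like polarizable continuum model of dimethyl sulfoxide and the kind of energy electronic energy, save where another is named; a barrier is measured from the separated molecules; the geometries were optimised in that medium too. The calculation gives the addition a 4.9 kcal/mol barrier in electronic energy above the separated molecules at ωB97M-V/def2-TZVP//B3LYP-D3(BJ)/ma-def2-SVP (with p functions on hydrogen) in a conductor-like polarizable continuum model of dimethyl sulfoxide.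

Now take the kinds of energy one at a time, on the same saddle point. With zero-point energy included, the step has a 6.9 kcal/mol barrier in electronic energy with zero-point energy above the separated molecules at ωB97M-V/def2-TZVP//B3LYP-D3(BJ)/ma-def2-SVP (with p functions on hydrogen) in a conductor-like polarizable continuum model of dimethyl sulfoxide. The enthalpy version is a 6.0 kcal/mol barrier in enthalpy above the separated molecules at ωB97M-V/def2-TZVP//B3LYP-D3(BJ)/ma-def2-SVP (with p functions on hydrogen) in a conductor-like polarizable continuum model of dimethyl sulfoxide.

Next comes the quantity that enters a rate expression, the work needed at a given temperature to bring the starting molecules to the saddle point.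

Here the harmonic treatment yields a 20.5 kcal/mol barrier in free energy (harmonic, 1 atm) above the separated molecules at ωB97M-V/def2-TZVP//B3LYP-D3(BJ)/ma-def2-SVP (with p functions on hydrogen) in a conductor-like polarizable continuum model of dimethyl sulfoxide. Treating the low modes after Grimme yields a 21.0 kcal/mol barrier in free energy (low modes after Grimme, 1 atm) above the separated molecules at ωB97M-V/def2-TZVP//B3LYP-D3(BJ)/ma-def2-SVP (with p functions on hydrogen) in a conductor-like polarizable continuum model of dimethyl sulfoxide. A change of standard state gives an 18.6 kcal/mol barrier in free energy (harmonic, 1 M) above the separated molecules at ωB97M-V/def2-TZVP//B3LYP-D3(BJ)/ma-def2-SVP (with p functions on hydrogen) in a conductor-like polarizable continuum model of dimethyl sulfoxide. Treating the low modes after Grimme at that standard state gives a 19.1 kcal/mol barrier in free energy (low modes after Grimme, 1 M) above the separated molecules at ωB97M-V/def2-TZVP//B3LYP-D3(BJ)/ma-def2-SVP (with p functions on hydrogen) in a conductor-like polarizable continuum model of dimethyl sulfoxide.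

Next, keep the structures fixed and change the method used for the energy. With the saddle point and the minima on both sides kept as optimised at B3LYP-D3(BJ)/ma-def2-SVP (with p functions on hydrogen), the barrier in electronic energy above the separated molecules in a conductor-like polarizable continuum model of dimethyl sulfoxide comes to 5.6 kcal/mol at B3LYP-D3(BJ)/ma-def2-SVP (with p functions on hydrogen), 5.8 kcal/mol at B3LYP-D3(BJ)/def2-TZVP, 2.2 kcal/mol at PBE0-D3(BJ)/def2-TZVP and 4.9 kcal/mol at ωB97M-V/def2-TZVP.

Last comes the end of the step, with C4-C8 in place. The path closes with a reaction energy in electronic energy between the minima at the two ends of the path at B3LYP-D3(BJ)/ma-def2-SVP (with p functions on hydrogen) in a conductor-like polarizable continuum model of dimethyl sulfoxide that comes to 9.6 kcal/mol. The step ends with a reaction energy in electronic energy between the minima at the two ends of the path at ωB97M-V/def2-TZVP//B3LYP-D3(BJ)/ma-def2-SVP (with p functions on hydrogen) in a conductor-like polarizable continuum model of dimethyl sulfoxide that comes to 6.7 kcal/mol.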